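Which bonds change when the molecule below splits into two products, and what does the barrier of this step say for a further reaction of the class?

The reaction as drawn is `CS[C:8](=[S:9])[O:1][C@@H:7](C)[CH2:2]C#N>>CS[C:8]([SH:9])=[O:1].C/[CH:7]=[CH:2]\C#N`. The step drawn here, read from left to right, is a Chugaev elimination.

On the left stands one open-chain molecule. C8 carries three groups: a methylthio group, a double bond to the sulfur S9, and the oxygen O1. S9 is bonded to C8 alone. O1 links C8 to C7. C7 is a stereocentre as drawn and bears a methyl group, one hydrogen, O1 and C2. C2 is a methylene carbon; it bears the cyano group and two hydrogens, one of which is the named H2. Along the chain, the reacting atoms run S9, C8, O1, C7, C2, H2.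

Six bonds change in this one step. H2-C2 breaks. H2-S9 forms. C7-O1 breaks, and this cut separates the two products. C2-C7 rises to a double bond. O1-C8 rises to a double bond. C8-S9 drops to a single bond. At the saddle point the reacting atoms form a ring of six atoms.

The first product, `CS[C:8](=[O:1])[SH:9]`, has C8 bearing the methylthio group, a double bond to O1 and a single bond to S9, and S9 now bears the former H2. The second product, `C/[CH:7]=[CH:2]\C#N`, carries the methyl group on C7 and the cyano group on C2, and each of these two carbons keeps one hydrogen. The cyano group and the methylthio group are drawn unchanged on both sides of the arrow.

In this class one molecule passes through the saddle point; level, geometries and harmonic frequencies: B3LYP-D3(BJ)/def2-SVP; an ideal gas, 298.15 K, 1 atm; barriers count from the reactant at its lowest located minimum. A Gibbs free energy of activation adds to the electronic barrier the changes in zero-point energy, thermal enthalpy and, times minus the temperature, entropy. 36.2 kcal/mol in electronic energy, 30.8 kcal/mol in free energy: a correction of -5.4 kcal/mol. The entropy term alone comes to -0.6 kcal/mol: a single molecule keeps its translation and nearly all its rotation on the way to the saddle point. In the 109 reactions counted for this class the median correction is -4.8 kcal/mol, four in five from -5.9 kcal/mol to -3.2 kcal/mol; here it lies inside that range. A margin of 1.6 kcal/mol around the electronic barrier less 4.8 kcal/mol took in at least four in five of these reactions: keep it for a further reaction. What the median correction gives here, 31.4 kcal/mol, misses the computed 30.8 kcal/mol by 0.6 kcal/mol: inside the margin.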